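How does this fluorinated ether rearrange, and how high is the barrier of the step?

Look at the ring of atoms in which the bonds change: at the saddle point the reacting atoms form a ring of six, a chair, and you can trace all six in the labelled reaction `F[C@H:2]([O:9][CH:7]=[CH2:5])[CH:6]=[CH2:8]>>F/[CH:2]=[CH:6]\[CH2:8][CH2:5][CH:7]=[O:9]`. Take the left side atom by atom. C2 carries the fluorine and a hydrogen, and it is joined to O9 and to C6. O9 links C2 to C7. C7 has a double bond to C5, a methylene end, and C6 has a double bond to C8, the other methylene end. So the reactant is an open chain of six atoms, C5, C7, O9, C2, C6, C8, with a double bond at each end and the oxygen and the fluorine-bearing carbon in the middle. Its two ends, C5 and C8, are unconnected.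

Now read the right side. C5 and C8 are joined there: C5-C8 forms, and it is the one new bond between atoms that were apart. O9 and C2 are apart there: O9-C2 breaks. Four further bonds change order. C7-O9 rises to a double bond, and C7 is now the carbon of an aldehyde group. C2-C6 rises to a double bond as well. C5-C7 drops to a single bond, and C6-C8 drops to a single bond. The product is again an open chain, with the aldehyde group at one end, the two methylene groups C5 and C8 in the middle, and the fluorine-bearing double bond at the other end. As drawn, the fluorine and C8 stand on the same side of the C2-C6 double bond, and C2, a stereocentre in the reactant, is one no longer. The atoms of the reactant are the atoms of the product.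

How high is the saddle point between them?

Energies are electronic, at B3LYP-D3(BJ)/def2-SVP; the barrier is counted from the minimum at the reactant end of the path; each number in a solvent rests on single points at the gas-phase geometries and is set against the gas phase; 0.5 kcal/mol or less counts as about the same. The calculation finds a barrier of 29.8 kcal/mol in the gas phase for this step. With the conductor-like model, acetonitrile lowers the barrier by 0.9 kcal/mol; toluene lowers it by 0.5 kcal/mol: the second counts as about the same as in the gas phase. With SMD, acetonitrile lowers the barrier by 1.0 kcal/mol; toluene lowers it by 0.8 kcal/mol. Which of the two continuum models is used, the conductor-like one or SMD, moves the barrier by no more than 0.5 kcal/mol for either solvent. By charge is meant the IAO charge. The labelled atoms are the six of the chain as drawn, C2, O9, C7, C5, C8 and C6, and at them C5-C8 forms, O9-C2 breaks, C7-O9 and C2-C6 rise to double bonds, and C5-C7 and C6-C8 drop to single bonds. At the transition state the labelled atoms bear about as much charge, signs aside, as at the reactant end of the path. Take 100 steps computed alike whose labelled atoms bear about as much charge, signs aside, at the transition state: acetonitrile in the conductor-like model lowers the barrier in 54 of them, leaves it about the same in 33 and raises it in 13; this step is among the 54 with the lower barrier; in SMD acetonitrile lowers this step's barrier.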